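Which bonds change in the step `C[N-:9][N+:3]#[C:8]C(F)(F)F.COCC[C:7]#[CH:5]>>COCC[c:7]1[n:9](C)[n:3][c:8](C(F)(F)F)[cH:5]1`, and how high is its barrier?

The step drawn here, read from left to right, is a 1,3-dipolar cycloaddition of a nitrile imine to an alkyne.

Two bonds have to be made, C8-C5 and N9-C7, and none has to be broken outright. C8-N3 is the triple bond of the nitrile imine `C[N-:9][N+:3]#[C:8]C(F)(F)F`, and it drops to a double bond in the ring of the product. C5-C7 is the triple bond of the terminal alkyne `[CH:5]#[C:7]CCOC`, and it too becomes a ring bond. In the nitrile imine, N9 carries the methyl group and the formal negative charge, N3 carries the formal positive charge and stands between N9 and C8, and C8 carries the trifluoromethyl group. In the alkyne, C5 is the terminal carbon and carries the hydrogen, while C7 carries the two-carbon chain that ends in the methoxy group. The new C8-C5 bond joins the carbon bearing the trifluoromethyl group to the carbon bearing the hydrogen, and the new N9-C7 bond joins the methylated nitrogen to the carbon bearing the chain. The product `COCC[c:7]1[cH:5][c:8](C(F)(F)F)[n:3][n:9]1C` is a pyrazole, a five-membered ring of N9, N3, C8, C5 and C7, with both formal charges gone.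

One level serves throughout, B3LYP-D3(BJ)/def2-SVP, and the energies are electronic; a solvent model enters by single points alone, on the geometries optimised in the gas phase; each barrier stands above the separated molecules. This step's barrier stands at 5.0 kcal/mol in the gas phase and at 6.2 kcal/mol in a conductor-like polarizable continuum model of toluene: a change of +1.2 kcal/mol. Looking at all 341 counted steps of this class, the same change of medium shifts the barrier by +1.2 kcal/mol in the median, and by +0.8 kcal/mol to +1.7 kcal/mol in eight of ten; this step belongs to those counted and lies within that span. Where a further step of this class comes in, the barrier in the conductor-like model of toluene is estimated as the one in the gas phase plus 1.2 kcal/mol, the margin being 0.5 kcal/mol (so far does the span reach from its median); such a margin leaves the continuum model's own error aside. Put to this step, the rule gives 5.0 kcal/mol plus 1.2 kcal/mol, or 6.2 kcal/mol: to the tenth the barrier computed in the conductor-like model of toluene; without the 1.2 kcal/mol of the rule the gap is 1.2 kcal/mol.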